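`C[C@H:4](c1cccnc1)/[CH:5]=[CH:7]\[CH:8]=[CH2:6]`

Two bonds to hydrogen carry this step: H4-C4 breaks and H4-C6 forms. The hydrogen H4 starts on C4, the carbon of `[CH2:6]=[CH:8]/[CH:7]=[CH:5]\[C@H:4](C)c1cccnc1` that also holds a methyl group and the pyridine ring, and it ends on C6, the methylene end of the diene chain. The chain between them is C4, C5, C7, C8, C6, and its double bonds have to shift along with the hydrogen. C4-C5 rises to a double bond, C5-C7 drops to a single bond, C7-C8 rises to a double bond, and C8-C6 drops to a single bond. What comes out is `[CH3:6]/[CH:8]=[CH:7]\[CH:5]=[C:4](\C)c1cccnc1`, in which C6 has become a methyl group and the new diene is attached directly to the pyridine ring through C4. With labels the whole change reads `C[C@H:4](c1cccnc1)/[CH:5]=[CH:7]\[CH:8]=[CH2:6]>>C/[C:4](c1cccnc1)=[CH:5]/[CH:7]=[CH:8]\[CH3:6]`.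

All structures, the saddle point and the minima on both sides of it, were optimised at B3LYP-D3(BJ)/def2-SVP in the gas phase; every other level named below is a single point on those structures. A word on conventions: unless something else is named, an energy here is an electronic energy at B3LYP-D3(BJ)/def2-SVP in the gas phase, and a barrier is counted from the reactant at its lowest located minimum.

How high is the climb for moving H4 from C4 to C6, and what does the product give back? For the climb the optimised structures yield a 33.3 kcal/mol barrier in electronic energy above the reactant at its lowest located minimum at B3LYP-D3(BJ)/def2-SVP in the gas phase. Across the step there is a reaction energy in electronic energy between the separate, relaxed molecules of the two sides at B3LYP-D3(BJ)/def2-SVP in the gas phase that comes to -6.8 kcal/mol.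

What do the other levels make of the same step? With the next level in its compact basis set, the result is a 36.5 kcal/mol barrier in electronic energy above the reactant at its lowest located minimum at M06-2X/6-31G(d)//B3LYP-D3(BJ)/def2-SVP in the gas phase. As a shift, set against B3LYP-D3(BJ)/def2-SVP, M06-2X/6-31G(d)//B3LYP-D3(BJ)/def2-SVP raises the barrier, counted from the reactant at its lowest located minimum, by 3.2 kcal/mol, both in electronic energy in the gas phase. Its reaction energy enters as a reaction energy in electronic energy between the separate, relaxed molecules of the two sides at M06-2X/6-31G(d)//B3LYP-D3(BJ)/def2-SVP in the gas phase that comes to -6.6 kcal/mol.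

With the extended basis set the computed value is a 37.1 kcal/mol barrier in electronic energy above the reactant at its lowest located minimum at M06-2X/6-311+G(d,p)//B3LYP-D3(BJ)/def2-SVP in the gas phase. Here set against B3LYP-D3(BJ)/def2-SVP, M06-2X/6-311+G(d,p)//B3LYP-D3(BJ)/def2-SVP raises the barrier, counted from the reactant at its lowest located minimum, by 3.8 kcal/mol, both in electronic energy in the gas phase. Between the two sides stands a reaction energy in electronic energy between the separate, relaxed molecules of the two sides at M06-2X/6-311+G(d,p)//B3LYP-D3(BJ)/def2-SVP in the gas phase that comes to -5.3 kcal/mol.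

Two levels remain. One of them returns a 37.6 kcal/mol barrier in electronic energy above the reactant at its lowest located minimum at ωB97X-D/def2-TZVP//B3LYP-D3(BJ)/def2-SVP in the gas phase, and set against B3LYP-D3(BJ)/def2-SVP, ωB97X-D/def2-TZVP//B3LYP-D3(BJ)/def2-SVP raises the barrier, counted from the reactant at its lowest located minimum, by 4.3 kcal/mol, both in electronic energy in the gas phase. Alongside it comes a reaction energy in electronic energy between the separate, relaxed molecules of the two sides at ωB97X-D/def2-TZVP//B3LYP-D3(BJ)/def2-SVP in the gas phase that comes to -5.5 kcal/mol.

For the other, the step shows a reaction energy in electronic energy between the separate, relaxed molecules of the two sides at ωB97M-V/def2-TZVP//B3LYP-D3(BJ)/def2-SVP in the gas phase that comes to -5.1 kcal/mol. Its single points put the transfer of H4 at a 37.7 kcal/mol barrier in electronic energy above the reactant at its lowest located minimum at ωB97M-V/def2-TZVP//B3LYP-D3(BJ)/def2-SVP in the gas phase. Finally, set against B3LYP-D3(BJ)/def2-SVP, ωB97M-V/def2-TZVP//B3LYP-D3(BJ)/def2-SVP raises the barrier, counted from the reactant at its lowest located minimum, by 4.4 kcal/mol, both in electronic energy in the gas phase.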